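`[CH:5]#[N+:8][CH2-:9].C/[N:2]=[CH:3]/CC(F)F>>C[N:2]1[CH2:9][N:8]=[CH:5][C@H:3]1CC(F)F`

`C[C:5]#[N+:8][CH2-:9].C/[N:2]=[CH:3]/CC(F)F>>C[C:5]1=[N:8][CH2:9][N:2](C)[C@@H:3]1CC(F)F`

The two reactions shown share their class: either one, taken from left to right as drawn, is a 1,3-dipolar cycloaddition of a nitrile ylide to an imine.

The hydrogen member and the methyl member share their imine on the left-hand side: N2 carries a methyl substituent, C3 carries a hydrogen and a difluoroethyl group, and a double bond joins the two atoms. Beside it stands the nitrile ylide, in which C5 is triply bonded to N8, a positively charged nitrogen, and N8 is bonded to C9, a methylene end with a negative formal charge. The right-hand side of each reaction is a single molecule with a five-membered ring. Its ring atoms run N2, C9, N8, C5, C3 and back to N2. Two bonds stand there that the left-hand side lacks: C5-C3 and C9-N2. C3-N2 drops to a single bond, the triple bond at C5 appears as a double bond, and the formal charges are gone. No bond of the left-hand side is lost outright. The one group that is changed is a hydrogen in the hydrogen member and a methyl group in the methyl member. On the left-hand side it stands on C5 at the triple bond; on the right-hand side it stands on C5 in the ring, bonded to C3 and N8. On both sides it sits on an atom whose bonds change.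

The same structures, optimised at B3LYP-D3(BJ)/def2-SVP, are used for both kinds of energy, and the harmonic frequencies come from that level; the four reaction energies are computed at B3LYP-D3(BJ)/def2-SVP for the gas phase; for both members the reaction energy is taken between the separate, relaxed molecules of the two sides, right-hand side less left-hand side; lower means further towards the negative; at 1.0 kcal/mol or less apart, two reaction energies are too close to call; in the free energies the temperature is 298.15 K and each molecule is an ideal gas at 1 atm; two molecules end as one in both reactions: translation and rotation are given up for vibration, a loss of entropy that the free energy counts and the electronic energy does not. In electronic energy, -61.4 kcal/mol is computed as the reaction energy of the hydrogen member, -65.1 kcal/mol as that of the methyl member, so that the methyl member lies 3.7 kcal/mol lower. In free energy the reaction energy of the hydrogen member is -42.1 kcal/mol and that of the methyl member -45.0 kcal/mol; the two differ by 2.9 kcal/mol, with the methyl member the lower. Subtracting the hydrogen member's reaction energy from the methyl member's gives the energy of a formal exchange: the methyl member's reaction forwards, the hydrogen member's backwards. The step from electronic energy to free energy changes the reaction energy of the hydrogen member by +19.3 kcal/mol and that of the methyl member by +20.1 kcal/mol; the difference between the two changes by 0.8 kcal/mol, from -3.7 kcal/mol to -2.9 kcal/mol. The count for this class covers 41 pairs built from 41 reactions: 0.3 kcal/mol is the median size of a difference's change, 19.2 kcal/mol that of a reaction energy's shift; in eight pairs out of ten the change is 0.5 kcal/mol or less; a lower member can be named in electronic energy in 35 pairs: in free energy the same member is lower in 32, the other in none, and the call is too close in 3; that count includes this pair. If the pair is a new one of this class, the difference in electronic energy is kept as the estimate in free energy, with 0.5 kcal/mol either way covering eight cases out of ten; the ranking is kept in 32 of 35 ranked pairs; one reaction energy alone shifts by 19.2 kcal/mol in the median, at least double the 0.3 kcal/mol of a difference; agreement between the two settings is counted; the accuracy of the harmonic treatment is a separate matter. The rule, applied to this pair, misses by 0.8 kcal/mol, outside the 0.5 kcal/mol allowed; and the methyl member keeps the lower reaction energy from electronic energy to free energy.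

How often such an estimate holds was counted on some computed cases of the class; for further cases it may hold less often.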